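Reading the drawing for the bonds that change: `C[C:5](C)=[CH:7]N.C[NH:9][CH2:2][OH:6]>>[O:6]=[CH2:2].C[CH:5](C)[CH:7](N)[NH:9]C`. An enamine with two methyl groups on its far alkene carbon meets an N-methyl aminomethanol. H6-C5 forms and N9-C7 forms; O6-H6 breaks and C2-N9 breaks. Formaldehyde leaves, and an aminal carrying an isopropyl group is made. In the calculation each end of the path is one complex in which the molecules lie side by side.

In the order reactant end of the path, transition state, product end, the bonds that change have these Wiberg orders (IAO basis, at B3LYP-D3(BJ)/def2-SVP): H6-C5 0.02, 0.60, 0.94; N9-C7 0.00, 0.35, 0.98; O6-H6 0.81, 0.27, 0.00; C2-N9 0.98, 0.87, 0.08; C2-O6 1.02, 1.20, 1.92; C5-C7 1.72, 1.13, 0.97.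

O6-H6 is the hydroxyl bond of the aminomethanol, and C2-N9 ties the methylamino nitrogen to the methylene carbon next to that hydroxyl group. For these bonds the calculation finds that among the bonds that form or break the one furthest along at the transition state is O6-H6, which breaks, at 67% of its change in bond order; the one least far along is C2-N9, which breaks, at 12%.

The transition state has a single imaginary frequency of 534i cm-1; of the stretching of the four forming and breaking bonds in that mode O6-H6 makes up the largest share, 56%.

Again reactant end, transition state, product end of the path: the named atoms' IAO charges, at B3LYP-D3(BJ)/def2-SVP, in e: H6 0.34, 0.23, 0.11; O6 -0.53, -0.65, -0.38; C2 0.08, 0.11, 0.16; N9 -0.40, -0.32, -0.39; C7 -0.05, 0.13, 0.11; C5 -0.06, -0.17, -0.08.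

O6 is the hydroxyl oxygen, drawn in the product as the carbonyl oxygen of formaldehyde. Here at the transition state O6 is more negative than at the reactant end of the path, by 0.12 e, and than at the product end, by 0.27 e.

C7 is the alkene carbon that carries the primary amino group, and it is the carbon that N9 attacks. By the computed charges, the largest shift toward positive charge among the named atoms on the way to the transition state is C7's: 0.18 e.

Added up over the changing bonds that end at one atom, the Wiberg orders at the reactant end of the path, at the transition state and at the product end come to: O6 (O6-H6 and C2-O6): 1.83, 1.47, 1.92, lowest at the transition state; C7 (N9-C7 and C5-C7): 1.72, 1.48, 1.95, lowest at the transition state.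

Where a labelled atom with two or more changing bonds is more negative at the transition state than at either end of the path, the sum of these bonds' orders is lowest at the transition state, by 0.10 or more against both ends, in 95 of every 100 such atoms in the steps computed for this set as this one was, neither lowest nor highest by that much in 5, and highest in 0; O6 belongs to the 95 with the lowest sum at the transition state.

The six reacting atoms H6, C5, C7, N9, C2 and O6 close a ring at the transition state, and reaching it costs a 37.0 kcal/mol barrier in electronic energy above the separated molecules at ωB97M-V/def2-TZVP//B3LYP-D3(BJ)/def2-SVP in the gas phase.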